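We start at the board with the groups in `C[CH2:4][OH:6].N#CC/[N:7]=[CH:8]/c1ccccc1>>C[CH:4]=[O:6].N#CC[NH:7][CH2:8]c1ccccc1`. C4 carries a methyl group, the oxygen O6 with its H6, and H4. C8 carries a phenyl ring and stands double-bonded to N7. N7 carries a methylene that ends in the cyano group. As drawn, H4-C4 breaks and H4-C8 forms, while O6-H6 breaks and H6-N7 forms. C4-O6 rises to a double bond, and C8-N7 drops to a single bond.

The step drawn here, read from left to right, is an uncatalysed transfer of two hydrogens from an alcohol to an imine.

What might we look for from these structures alone? The forecaster reasoned that both hydrogens would have to move partway in one cyclic arrangement. It reasoned that charge separation would build on the hydride-like hydrogen. It argued that no metal or acid stood ready to polarize the imine, so the climb should be costly. The forecaster reasoned that oxidising the alcohol to the aldehyde should cost roughly what reducing the conjugated imine returns. It concluded that the balance would tip toward the products.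

So how high is the climb? We fix the convention: what follows is electronic energy at ωB97M-V/def2-TZVP on geometries from B3LYP-D3(BJ)/def2-SVP in the gas phase, with each barrier counted from the separated molecules, wherever nothing else is named. The calculation gives a 30.3 kcal/mol barrier at ωB97M-V/def2-TZVP//B3LYP-D3(BJ)/def2-SVP in the gas phase, in electronic energy, above the separated molecules. The blind forecast of 38.0 kcal/mol for the barrier in electronic energy above the separated molecules at ωB97M-V/def2-TZVP//B3LYP-D3(BJ)/def2-SVP in the gas phase came out 7.7 kcal/mol too high.

That count starts with the two molecules apart. The two partners can also sit as a complex, and we can start there instead. The second count comes to a 37.8 kcal/mol barrier at ωB97M-V/def2-TZVP//B3LYP-D3(BJ)/def2-SVP in the gas phase, in electronic energy, above the complex of the two partners.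

Now we step back to the level of the geometries and ask how far apart the two zeros lie there. Counted from the complex of the two partners the barrier in electronic energy at B3LYP-D3(BJ)/def2-SVP in the gas phase is 12.7 kcal/mol higher than counted from the separated molecules. Keep basis-set superposition in mind: with a double-zeta basis, partners that sit close use each other's basis functions, so the complex and the saddle point both come out a few kcal/mol too low relative to the separated molecules.

Next we hold the structures fixed and change only the method. One set of structures, the saddle point and the minima on both sides as optimised at B3LYP-D3(BJ)/def2-SVP, gives a barrier in electronic energy above the separated molecules in the gas phase of 19.9 kcal/mol at B3LYP-D3(BJ)/def2-SVP, 27.9 kcal/mol at ωB97X-D/6-311+G(d,p), 28.6 kcal/mol at ωB97X-D/def2-TZVP and 30.3 kcal/mol at ωB97M-V/def2-TZVP. We can also write two of those entries as shifts. With B3LYP-D3(BJ)/def2-SVP as the reference, ωB97X-D/6-311+G(d,p)//B3LYP-D3(BJ)/def2-SVP gives a barrier, counted from the separated molecules, that is 8.0 kcal/mol higher, in electronic energy in the gas phase. Likewise, with B3LYP-D3(BJ)/def2-SVP as the reference, ωB97X-D/def2-TZVP//B3LYP-D3(BJ)/def2-SVP gives a barrier, counted from the separated molecules, that is 8.7 kcal/mol higher, in electronic energy in the gas phase.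

One last change remains to be made. At B3LYP-D3(BJ)/def2-SVP, in electronic energy, a conductor-like polarizable continuum model of acetonitrile in place of the gas phase raises the barrier, counted from the separated molecules, by 1.4 kcal/mol. Next, at B3LYP-D3(BJ)/def2-SVP, in electronic energy, the SMD (solvation model based on density) continuum model of acetonitrile in place of the gas phase raises the barrier, counted from the separated molecules, by 1.1 kcal/mol. At B3LYP-D3(BJ)/def2-SVP, in electronic energy, a conductor-like polarizable continuum model of toluene in place of the gas phase moves the barrier, counted from the separated molecules, by 0.9 kcal/mol: the two values count as about the same. Likewise, at B3LYP-D3(BJ)/def2-SVP, in electronic energy, the SMD (solvation model based on density) continuum model of toluene in place of the gas phase moves the barrier, counted from the separated molecules, by 0.8 kcal/mol: the two values count as about the same.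

That leaves the question of where the step leads. The step shows a reaction energy of -4.6 kcal/mol at ωB97M-V/def2-TZVP//B3LYP-D3(BJ)/def2-SVP in the gas phase, in electronic energy, between the separate, relaxed molecules of the two sides. The blind forecast of -3.0 kcal/mol for the reaction energy in electronic energy between the separate, relaxed molecules of the two sides at ωB97M-V/def2-TZVP//B3LYP-D3(BJ)/def2-SVP in the gas phase came out 1.6 kcal/mol too high, which counts as a hit. The path shows a reaction energy of -3.7 kcal/mol at ωB97M-V/def2-TZVP//B3LYP-D3(BJ)/def2-SVP in the gas phase, in electronic energy, between the minima at the two ends of the path. The same path shows a reaction energy of -2.0 kcal/mol at B3LYP-D3(BJ)/def2-SVP in the gas phase, in electronic energy, between the minima at the two ends of the path.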